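Step to keep on file, drawn with its labels: `c1cc([C:7](c2ccncc2)=[CH:8][CH2:9][N:3]=[N+:4]=[N-:1])ccn1>>c1cc([C:7](c2ccncc2)([N:1]=[N+:4]=[N-:3])[CH:8]=[CH2:9])ccn1`. One molecule goes in and one isomer comes out. Start with what sits at the reacting atoms. C7 carries two pyridine rings, each joined through the ring carbon opposite its ring nitrogen, and C7 is doubly bonded to C8. C8 bears one hydrogen and is joined to the methylene carbon C9. C9 holds the azide group through N3. Along the azide the atoms run N3, N4, N1, with the formal positive charge on the central N4 and the formal negative charge on the terminal N1. As drawn, from left to right, this step is a [3,3]-sigmatropic shift of an allylic azide (Winstein rearrangement).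

The terminal azide atom N1 is the one that reaches C7: N1-C7 forms, a new carbon-nitrogen bond at the carbon holding the two rings. At the other end of the chain N3-C9 breaks, and C9 gives up the azide group. Between those two sites, C8-C7 drops to a single bond and C9-C8 rises to a double bond. In the product, C7 bears the two pyridine rings, the azide group through N1, and C8. C8 and C9 now form a terminal vinyl group, with two hydrogens on C9 and one on C8. N3 is now the terminal atom of the azide and carries the formal negative charge.

Barriers from the reactant at its lowest located minimum, in electronic energy, in the gas phase, on geometries optimised at B3LYP-D3(BJ)/def2-SVP. -1.8 kcal/mol: by so much this step's barrier moves from B3LYP-D3(BJ)/def2-SVP, 26.6 kcal/mol, to B3LYP-D3(BJ)/def2-TZVP, 24.8 kcal/mol. For that change the class's median is -2.2 kcal/mol over 71 steps computed alike; eight of ten lie between -2.6 kcal/mol and -1.6 kcal/mol; this step lies inside that span. The barrier at B3LYP-D3(BJ)/def2-TZVP of a next step computed alike is estimated by its barrier at B3LYP-D3(BJ)/def2-SVP with the class's median added, give or take 0.6 kcal/mol: the sum lay that near in eight of ten or more of the steps counted. Left as it stands, this step's 26.6 kcal/mol at B3LYP-D3(BJ)/def2-SVP lies 1.8 kcal/mol from its barrier at B3LYP-D3(BJ)/def2-TZVP; the class's median added gives a sum of 24.4 kcal/mol, 0.4 kcal/mol away: within the allowance. This step belongs to the 71 steps counted.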